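Bonds to make and break in `COC(=O)[CH2:2][C:7](C)(C)[S@:6](C)=[O:4]>>COC(=O)[CH:2]=[C:7](C)C.C[S:6][OH:4]`: H2-O4 forms, H2-C2 breaks, C7-S6 breaks. As drawn, from left to right, this step is a sulfoxide syn elimination. One molecule goes in and two come out. The reactant `COC(=O)[CH2:2][C:7](C)(C)[S@:6](C)=[O:4]` is a methyl ester with a chain of two carbons between the ester carbonyl carbon and the sulfur. C2 stands directly on the ester group and carries H2, a second hydrogen and C7. C7 carries two methyl groups besides C2 and S6. S6 carries a methyl group, O4 and C7, and it is drawn as a stereocentre. Note for later: H2 sits on the carbon next to the one holding the sulfur. The first product `COC(=O)[CH:2]=[C:7](C)C` is an unsaturated methyl ester, in which C2-C7 rises to a double bond; C2 there carries one hydrogen and the ester group, and C7 carries two methyl groups. The second product `C[S:6][OH:4]` is the sulfur fragment, in which S6-O4 drops to a single bond: S6 carries a methyl group and O4, and O4 carries the former H2. None of these species is drawn with a formal charge. A solvent model enters by single points alone, on the geometries optimised in the gas phase; barriers are told in electronic energy, at B3LYP-D3(BJ)/def2-SVP; each barrier stands above the reactant at its lowest located minimum. For this step the calculation gives a barrier of 19.0 kcal/mol in a conductor-like polarizable continuum model of acetonitrile and of 18.3 kcal/mol in the SMD (solvation model based on density) continuum model of acetonitrile; that makes a shift of -0.7 kcal/mol. In the class as counted, 117 steps, the same change of model shifts the barrier by -0.7 kcal/mol in the median, and by -1.0 kcal/mol to -0.4 kcal/mol in eight of ten; this step belongs to those counted and lies within that span. When a further step of the class is taken up, to get the barrier in the SMD model of acetonitrile, take 0.7 kcal/mol off the one in the conductor-like model of acetonitrile, the margin being 0.3 kcal/mol (so far does the span reach from its median); the margin is as wide as the shift scatters in the class and says nothing of a model's accuracy. For the step at hand, 19.0 kcal/mol less 0.7 kcal/mol gives 18.3 kcal/mol, the very value computed in the SMD model of acetonitrile, to the tenth; the barrier in the conductor-like model of acetonitrile, left as it is, lies 0.7 kcal/mol from the value computed in the SMD model of acetonitrile. On the same geometries the more reliable ωB97M-V/def2-TZVP puts this step's gas-phase barrier 9.8 kcal/mol higher than B3LYP-D3(BJ)/def2-SVP does.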